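Exam question: follow the step `O=C[C:1]([CH:4]=[C:9]=[O:5])=[O:7].[CH2:2]=[O:3]>>O=C[C:1]1=[CH:4][C:9](=[O:5])[O:3][CH2:2][O:7]1` along its path, from the reactant end to the product end, and say where its transition state lies and how high it stands.

At the reactant end stand two molecules, `O=C[C:1]([CH:4]=[C:9]=[O:5])=[O:7]` and `[CH2:2]=[O:3]`. In the first, C1 carries a formyl group and a double bond to O7, and it is joined by a single bond to C4. C4 bears one hydrogen and a double bond to C9, and C9 has a double bond to O5: this is the ketene unit. In the second, C2 and O3 share a double bond, and C2 is a methylene end.

As drawn, from left to right, this step is a [4+2] cycloaddition of an alpha-oxoketene with a carbonyl compound to a 1,3-dioxin-4-one.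

The product, `O=C[C:1]1=[CH:4][C:9](=[O:5])[O:3][CH2:2][O:7]1`, holds a six-membered ring. Going round the ring from C1, the atoms are C4, C9, O3, C2 and O7. Two bonds form: O7-C2 and C9-O3. C9 and C2 are the two carbons that take on a new oxygen; O7 and O3 are the two oxygens that take on a new carbon. As drawn, C2-O3 drops to a single bond, O7-C1 drops to a single bond and C4-C9 drops to a single bond, whereas C1-C4 rises to a double bond. The formyl group stays on C1, and O5 stays on C9.

Unless something else is named, an energy here is an electronic energy at B3LYP-D3(BJ)/def2-SVP in the gas phase, and a barrier is counted from the complex of the two partners. By bond order is meant the Wiberg bond order in the IAO basis.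

The atoms to look at are O7 and C2 on one side and C9 and O3 on the other: at 26% of the stretch of the path in which the bonds change the electronic energy at B3LYP-D3(BJ)/def2-SVP in the gas phase is 3.5 kcal/mol above the complex of the two partners, with O7-C2 at 2.25 Å (bond order 0.14), C9-O3 at 2.20 Å (0.15).

Where does the transition state lie? The transition state lies at 34% of the stretch of the path in which the bonds change.

How high does it stand? The climb comes out as a barrier of 3.6 kcal/mol in electronic energy above the complex of the two partners at B3LYP-D3(BJ)/def2-SVP in the gas phase. Right beside it stands a barrier of 7.2 kcal/mol in electronic energy above the complex of the two partners at ωB97M-V/def2-TZVP//B3LYP-D3(BJ)/def2-SVP in the gas phase.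

How far have the bond changes come at that saddle point? Judged by how far the bond changes have come at the transition state, 18% on average (under 40% early, over 60% late), the transition state is early; the per cent of the stretch says where it lies on the way, which is another measure.

Along the path the bonds change in one stage.

O7-C2 and C9-O3 remain the bonds to read: at 73% of the stretch of the path in which the bonds change the electronic energy at B3LYP-D3(BJ)/def2-SVP in the gas phase is 5.9 kcal/mol below the complex of the two partners, with O7-C2 at 1.80 Å (bond order 0.57), C9-O3 at 1.65 Å (0.64).

The point at 73% of that stretch is not the path's end: its energy stands 22.2 kcal/mol above the minimum at the product end of the path. The calculation gives a reaction energy of -28.1 kcal/mol in electronic energy between the minima at the two ends of the path at B3LYP-D3(BJ)/def2-SVP in the gas phase.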